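`COC(=O)[C:4](C(=O)OC)=[S+:8][O-:6].FC(F)(F)[C:2]#[CH:5]`

Start with the ring, and keep your eye on it: C4, S8, O6, C5 and C2, five atoms, and the bonds we care about today lie along it. Here is the reaction as drawn: `COC(=O)[C:4](C(=O)OC)=[S+:8][O-:6].FC(F)(F)[C:2]#[CH:5]>>COC(=O)[C:4]1(C(=O)OC)[S:8][O:6][CH:5]=[C:2]1C(F)(F)F`. As drawn, from left to right, this step is a 1,3-dipolar cycloaddition of a sulfine (a thiocarbonyl oxide) to an alkyne.

Read the left-hand side with me. In the sulfine, C4 carries two ester groups and is joined by a double bond to S8. S8 has a formal positive charge and is bonded to O6, which has a formal negative charge. You have a chain of three atoms, C4, S8 and O6, with charges drawn on two of them. In the alkyne, C2 and C5 are joined by a triple bond; C2 carries the trifluoromethyl group and C5 carries a hydrogen.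

Now the right-hand side. C4 still carries both ester groups, and it is bonded to C2 as well as to S8. O6 is bonded to C5 as well as to S8. S8 and O6 carry no formal charges there. Two bonds form, then: C4-C2 and O6-C5. C4-S8 drops to a single bond. C2-C5 is a triple bond on the left and a double bond on the right. S8-O6 is drawn as a single bond on both sides. You can see that the carbon with the trifluoromethyl group ends up bonded to C4, and the carbon with the hydrogen ends up bonded to O6.

Two conventions, and please note them. Unless something else is named, barriers are counted from the complex of the two partners and given in electronic energy, in the gas phase, at B3LYP-D3(BJ)/def2-SVP. Charges are IAO charges and bond orders are Wiberg bond orders in the IAO basis.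

Look at the pair C4 and C2, and at the pair O6 and C5. In the calculation, 3% into the stretch of the path in which the bonds change, the electronic energy at B3LYP-D3(BJ)/def2-SVP in the gas phase stands at 10.5 kcal/mol above the complex of the two partners; C4-C2 is 2.70 Å long (bond order 0.06), O6-C5 is 2.48 Å long (0.07).

Where does the transition state lie? The transition state lies at 39% of the stretch of the path in which the bonds change.

How high does it stand? You get an 18.3 kcal/mol barrier in electronic energy above the complex of the two partners at B3LYP-D3(BJ)/def2-SVP in the gas phase. Right beside it goes a 26.6 kcal/mol barrier in electronic energy above the complex of the two partners at ωB97M-V/def2-TZVP//B3LYP-D3(BJ)/def2-SVP in the gas phase.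

How far have C4-C2 and O6-C5 come at the transition state? The two forming bonds have made 28% of their change in bond order at the transition state, on average: by that measure (under 40% early, over 60% late) it is early; where it lies on the way, in per cent of the stretch, is another measure. Along the path the bonds change in one stage.

Return to C4-C2 and O6-C5, the two bonds that close the ring. On the computed path, 97% into the stretch of the path in which the bonds change, the electronic energy at B3LYP-D3(BJ)/def2-SVP in the gas phase stands at 41.5 kcal/mol below the complex of the two partners; C4-C2 is 1.66 Å long (bond order 0.92), O6-C5 is 1.38 Å long (1.08).

From the point at 97% of that stretch the energy has 20.8 kcal/mol yet to fall to the minimum at the product end of the path. The step has a reaction energy of -62.3 kcal/mol in electronic energy between the minima at the two ends of the path at B3LYP-D3(BJ)/def2-SVP in the gas phase. A basis as small as def2-SVP describes oxidised sulfur poorly. B3LYP-D3(BJ)/def2-SVP puts this step's reaction energy too low: on the same geometries ωB97M-V/def2-TZVP gives -54.1 kcal/mol.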